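`[H]/N=[C:7](\[NH2:3])[CH:1](C)C[C:8](O)=[O:6]`

What happens in this step, and how high is its barrier? Start with the ring of six reacting atoms at the saddle point, C1, C8, O6, H3, N3 and C7, in this reaction: `[H]/N=[C:7](\[NH2:3])[CH:1](C)C[C:8](O)=[O:6]>>C[CH:1]1C[C:8]1(O)[OH:6].N=[C:7]=[NH:3]`. A carbon-carbon bond forms, a hydrogen-oxygen bond forms, a carbon-carbon bond breaks, a hydrogen-nitrogen bond breaks, a carbon-nitrogen single bond becomes a double bond and a carbon-oxygen double bond becomes a single bond: this pattern the step shares with the other members of its class, steps that start from one molecule, all from a public data set, all recomputed at one level. For the class it counts which bonds change and which of them share an atom, nothing else in the molecule; no member has more than 10 non-hydrogen atoms.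

The reactant `[H]/N=[C:7](\[NH2:3])[CH:1](C)C[C:8](=[O:6])O` is an open chain with a functional group at each end. At one end stands C7, the carbon of an amidine group: it carries N3, an amino nitrogen with two hydrogens, one of them H3, and a second nitrogen joined by a double bond and bearing one hydrogen. At the other end stands C8, the carbon of a carboxylic acid group, with a hydroxyl group and the carbonyl oxygen O6. C1 is bonded to C7, carries a methyl group and one hydrogen, and is linked through a methylene carbon to C8.

In this step C1-C7 breaks and C1-C8 forms. N3-H3 breaks and O6-H3 forms. C7-N3 rises to a double bond, and C8-O6 drops to a single bond.

The step gives two molecules. In `C[CH:1]1C[C:8]1(O)[OH:6]` a three-membered carbon ring is new, made of C1, C8 and the methylene carbon; C8 now bears two hydroxyl groups, and O6 is the oxygen of one of them. In `N=[C:7]=[NH:3]` C7 bears two double bonds, one to each nitrogen, and each nitrogen bears one hydrogen.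

Both barriers count from the minimum at the reactant end of the path, at B3LYP-D3(BJ)/def2-SVP, with geometries and harmonic frequencies of that level, as an ideal gas at 298.15 K and 1 atm; in this class one molecule passes through the saddle point. From electronic to Gibbs free energy a barrier adds three changes: zero-point energy, thermal enthalpy, and entropy times minus the temperature. This step has an electronic barrier of 92.7 kcal/mol; in free energy it stands at 86.2 kcal/mol: a correction of -6.5 kcal/mol. 53 steps counted for the class: a median correction of -2.5 kcal/mol, four in five between -3.8 kcal/mol and -1.2 kcal/mol; this step's correction lies under that range. An estimate for a further step of the class: its electronic barrier with 2.5 kcal/mol taken off, give or take 1.3 kcal/mol; at least four counted steps in five bear that out. What the median correction gives here, 90.2 kcal/mol, misses the computed 86.2 kcal/mol by 4.0 kcal/mol: outside the margin.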